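In `CC/[CH:3]=[N+:9](/C)[O-:1].FC(F)(F)C(F)(F)[CH:8]=[CH2:7]>>CC[C@@H:3]1[N:9](C)[O:1][CH2:7][C@H:8]1C(F)(F)C(F)(F)F` you have two bonds to make, C3-C8 and O1-C7. C3-N9 drops to a single bond, and C8-C7 drops to a single bond. Is that the one way to join these molecules? Look at the alkene `FC(F)(F)C(F)(F)[CH:8]=[CH2:7]`: C8 is the carbon that carries the pentafluoroethyl group, and C7 is the methylene end. Swap the two and the bonds to make are C3-C7 and O1-C8, on the same dipole `CC/[CH:3]=[N+:9](/C)[O-:1]`. Either way a five-membered ring closes, holding C3, N9, O1 and both alkene carbons. Where does the substituted carbon go, then: to carbon C3 or to oxygen O1? Each answer comes under two names, endo and exo, with the pentafluoroethyl group as the reference group.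

That makes four paths from one pair of molecules. The endo substituted carbon at carbon path ends at `CC[C@H]1[C@H](C(F)(F)C(F)(F)F)CON1C`, the exo substituted carbon at oxygen path at `CC[C@@H]1C[C@H](C(F)(F)C(F)(F)F)ON1C`, the endo substituted carbon at oxygen path at `CC[C@@H]1C[C@@H](C(F)(F)C(F)(F)F)ON1C`, and the exo substituted carbon at carbon path at `CC[C@@H]1[C@H](C(F)(F)C(F)(F)F)CON1C`. What is open for you? How far have the new bonds come at each transition state, how high is each barrier, and how do the four products compare in energy?

Begin with the transition states. At each of the four the reacting atoms form a ring of five atoms. How far have the new bonds come? The bond orders are of Wiberg's kind, in the IAO basis, at B3LYP-D3(BJ)/def2-SVP. Take C8 going to C3 in the endo shape. C3-C8 stands at 37% of its change in bond order at the transition state of the endo substituted carbon at carbon path, and O1-C7 stands at 41% of its change in bond order. At the transition state of the endo substituted carbon at carbon path, O1-C7 and C3-C8 are about equally far along. And the exo shape of that joining? C3-C8 stands at 37% of its change in bond order at the transition state of the exo substituted carbon at carbon path, and O1-C7 stands at 41% of its change in bond order. At the transition state of the exo substituted carbon at carbon path, O1-C7 and C3-C8 are about equally far along. Now take C8 going to O1 in the exo shape. C3-C7 stands at 43% of its change in bond order at the transition state of the exo substituted carbon at oxygen path, and O1-C8 stands at 33% of its change in bond order. What about the endo shape of that joining? C3-C7 stands at 43% of its change in bond order at the transition state of the endo substituted carbon at oxygen path, and O1-C8 stands at 33% of its change in bond order.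

How high is each barrier? Unless something else is named, an energy here is an electronic energy at ωB97M-V/def2-TZVP on geometries from B3LYP-D3(BJ)/def2-SVP in the gas phase and a barrier is counted from the separated molecules. You can place the four paths in rising order of the barrier in electronic energy above the separated molecules at ωB97M-V/def2-TZVP//B3LYP-D3(BJ)/def2-SVP in the gas phase: the endo substituted carbon at carbon path, 9.2 kcal/mol; the exo substituted carbon at carbon path, 11.7 kcal/mol, and the exo substituted carbon at oxygen path, 12.1 kcal/mol, and the endo substituted carbon at oxygen path, 12.5 kcal/mol, about the same.

Look at the pair with the same new bonds, C3-C8 and O1-C7, and the two names endo and exo. The barrier in electronic energy above the separated molecules at ωB97M-V/def2-TZVP//B3LYP-D3(BJ)/def2-SVP in the gas phase of the exo substituted carbon at carbon path lies 2.5 kcal/mol above that of the endo substituted carbon at carbon path. The endo substituted carbon at carbon path is favoured over the exo substituted carbon at carbon path, of the paths computed. Across the fork, the barrier in electronic energy above the separated molecules at ωB97M-V/def2-TZVP//B3LYP-D3(BJ)/def2-SVP in the gas phase of the endo substituted carbon at oxygen path lies 3.3 kcal/mol above that of the endo substituted carbon at carbon path. Against the exo shape at oxygen, the barrier in electronic energy above the separated molecules at ωB97M-V/def2-TZVP//B3LYP-D3(BJ)/def2-SVP in the gas phase of the endo substituted carbon at carbon path lies 2.9 kcal/mol below that of the exo substituted carbon at oxygen path.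

And the products? Do they lie apart in energy? Line up the four products and you have them in rising order of the reaction energy in electronic energy between the separate, relaxed molecules of the two sides at ωB97M-V/def2-TZVP//B3LYP-D3(BJ)/def2-SVP in the gas phase: the endo substituted carbon at carbon path, -34.5 kcal/mol, and the exo substituted carbon at oxygen path, -33.7 kcal/mol, and the endo substituted carbon at oxygen path, -33.6 kcal/mol, about the same; the exo substituted carbon at carbon path, -31.7 kcal/mol.

Where on the path do the transition states stand? The transition state is early in all four paths. How evenly do the two new bonds form on each path? The four paths stand in rising order of the synchronicity at the transition state: the endo substituted carbon at oxygen path, 0.86, and the exo substituted carbon at oxygen path, 0.86, about the same; the exo substituted carbon at carbon path, 0.94, and the endo substituted carbon at carbon path, 0.95, about the same.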